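In `Fc1cccc([N:1]=[N+:7]=[N-:8])c1.C[C:5]([N+](=O)[O-])=[CH2:2]>>C[C@:5]1([N+](=O)[O-])[N:8]=[N:7][N:1](c2cccc(F)c2)[CH2:2]1`, the alkene carbon C5 carries a methyl group and a nitro group, while C2, at the other end of its double bond, is a plain methylene with two hydrogens. The azide is a chain of three nitrogens. N1 is joined to an aromatic ring, N7 in the middle has a formal positive charge, and N8 at the end has a formal negative charge and no other substituent. The aromatic ring on N1 is a benzene ring with one fluorine, meta to the azide.

The two ends of the azide close onto the two alkene carbons. N1-C2 forms at one end and N8-C5 forms at the other. The double bond C2-C5 drops to a single bond, and N1-N7 drops to a single bond as well. The formal charges on N7 and N8 disappear. What is new in the product is a ring of five atoms, in which C5 bears the methyl and nitro groups, C2 bears two hydrogens and N1 bears the aromatic ring.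

A card (the numbers of one class's reactions, counted together) of this reaction's class rests on 35 reactions that we have computed ourselves; each is, as drawn, a 1,3-dipolar cycloaddition of an azide to an alkene; without exception they pair an azide with 1,1-dicyanoethene or a 1,1-disubstituted alkene; the card takes, of each reaction, the path that bonds the substituted carbon of the alkene to the terminal nitrogen of the azide. At ωB97M-V/def2-TZVP//B3LYP-D3(BJ)/def2-SVP in the gas phase, all energies are electronic; a barrier counts from the separated molecules. From 15.1 kcal/mol to 22.0 kcal/mol run the middle eight tenths of the card's barriers; the median of all is 17.1 kcal/mol. The card's test on itself: each member is left out in turn and given the median of the others; the mean absolute error is 2.6 kcal/mol, and 51% of the estimates lie within two kcal/mol. Left out in its turn, this reaction is given 16.9 kcal/mol. Computed for this reaction itself, the barrier is 17.3 kcal/mol. This reaction's barrier falls inside the span of eight of ten of the card's barriers. The estimate missed by 0.4 kcal/mol, too low; that is smaller than the card's mean error of 2.6 kcal/mol. At the saddle point, in eight of ten of the card's reactions N1-C2 measures between 1.92 Å and 2.16 Å; the card's estimate is 2.04 Å, the calculated length 2.06 Å; in eight of ten of the card's reactions N8-C5 measures between 2.17 Å and 2.38 Å; the card's estimate is 2.27 Å, the calculated length 2.21 Å. Of the two forming bonds, estimate and calculation have the same one as the longer: N8-C5.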